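Let us put the step on the board and look at it for a while: `C[OH:3].[H]/N=C(\N)[N:9]=[O:1]>>[H]/N=C(\N)[N:9]([OH:1])[O:3]C`. The forecaster thought of one motion at the first look: O3 would attack N9 while H3 would be handed across to O1. Reading the drawing, we see that in methanol O3 carries H3 and the methyl group, and that in the other molecule N9 is doubly bonded to O1 and singly bonded to a carbon with two further nitrogens. The new bond N9-O3 forms, the new bond O1-H3 forms, O3-H3 breaks, and N9-O1 drops to a single bond.

The forecaster reasoned that H3 would have to travel between two oxygens held close together in a ring of four atoms. It reasoned that the breaking and forming bonds should be poorly aligned, and that an addition with no second molecule to relay the proton should be costly in itself. The substituent on N9 should matter as well. The forecaster argued, mistakenly, that the two nitrogens on that carbon would push electron density onto the nitroso group, and that N9 should become a poorer target for O3; in fact the amino lone pair is delocalised onto the imine nitrogen, not onto the nitroso group. From that mistaken premise, the forecaster argued that the supposed conjugation would steady the reactant and would be lost in the product. It concluded that the saddle point should stand midway along the path. The forming N9-O3 bond should then be fairly short already, and the O3-H3 bond should be clearly stretched but still unbroken, with the proton shared between O3 and O1. The forecaster judged that the cost of the ring of four atoms and the supposed push from the substituent should both be counted in the barrier.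

Let us name the two molecules. Partner A is `[H]/N=C(\N)[N:9]=[O:1]`, which bears O1 and N9, and partner B is `C[OH:3]`, which bears O3 and H3. The calculation locates the saddle point with a single imaginary frequency of 1817i cm-1. We ask which atoms move in that mode. O1-H3 makes up 48% of the stretching of the three forming and breaking bonds in the imaginary mode, and O3-H3 makes up 52% of the stretching of the three forming and breaking bonds in the imaginary mode. N9-O3 makes up 0% of the stretching of the three forming and breaking bonds in the imaginary mode.

Now the geometry, one bond at a time. For the new nitrogen-oxygen bond, the path ends with an N9-O3 distance of 1.37 Å at the product end of the path, and the saddle point has an N9-O3 distance of 1.82 Å at the transition state. The forecast of 1.85 Å for N9-O3 was 0.03 Å too long, which counts as a hit. We go across the ring to the methanol side, where the path opens with an O3-H3 distance of 0.97 Å at the reactant end of the path and the saddle point has an O3-H3 distance of 1.25 Å at the transition state. On this breaking bond, the forecast of 1.20 Å for O3-H3 was 0.05 Å too short, which counts as a hit. The proton has a partner on the other side, and O1-H3 at the transition state, 1.21 Å, is shorter than O3-H3, 1.25 Å. The path ends there with an O1-H3 distance of 0.97 Å at the product end of the path.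

We turn from lengths to how far each bond has come. Here bond orders are Wiberg bond orders in the IAO basis and charges are IAO charges, at B3LYP-D3(BJ)/def2-SVP. The optimised saddle point has an N9-O3 bond order of 0.60 at the transition state, an O1-H3 bond order of 0.44 and an O3-H3 bond order of 0.42. The drawn double bond stands with an N9-O1 bond order of 1.21. On the scale of change, N9-O3 stands at 59% of its change in bond order. Beside it, O1-H3 stands at 52% of its change in bond order, and O3-H3 stands at 51% of its change in bond order. O1-H3 and O3-H3 are about equally far along at the transition state. On average the three forming and breaking bonds stand at 54% of their change in bond order at the transition state. Where does that leave the saddle point along the path? The blind forecast that the transition state would be central holds: the saddle point is central. It carries a synchronicity of 0.95 at the transition state, and the path runs in one stage.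

We can also watch the two oxygens. O1 goes from -0.23 e on O1 at the reactant end of the path to -0.46 e on O1 at the transition state. O3 goes from -0.53 e on O3 at the reactant end of the path to -0.35 e on O3 at the transition state. Between the molecules, partner A has taken up 0.22 e of charge at the transition state, and partner B has given up 0.22 e of charge at the transition state. The frontier orbitals come next: the gap from the HOMO of partner B to the LUMO of partner A at B3LYP-D3(BJ)/def2-SVP, 4.2 eV, is smaller than the gap from the HOMO of partner A to the LUMO of partner B at B3LYP-D3(BJ)/def2-SVP, 8.0 eV.

Now the energies. Barriers are counted from the separated molecules; unless something else is named they are given in electronic energy, in the gas phase, at ωB97M-V/def2-TZVP//B3LYP-D3(BJ)/def2-SVP. Reaching the saddle-point geometry costs each partner energy, and the electronic distortion energy of partner B at B3LYP-D3(BJ)/def2-SVP in the gas phase, 35.3 kcal/mol, is larger than that of partner A, 11.0 kcal/mol. Set against this we have an electronic interaction energy of -7.5 kcal/mol between the two distorted partners at the transition state at B3LYP-D3(BJ)/def2-SVP in the gas phase. The climb comes out as a 38.9 kcal/mol barrier in electronic energy above the separated molecules at B3LYP-D3(BJ)/def2-SVP in the gas phase. The figure we have been heading for is a 46.1 kcal/mol barrier in electronic energy above the separated molecules at ωB97M-V/def2-TZVP//B3LYP-D3(BJ)/def2-SVP in the gas phase. The blind forecast of 34.0 kcal/mol for the barrier in electronic energy above the separated molecules at ωB97M-V/def2-TZVP//B3LYP-D3(BJ)/def2-SVP in the gas phase was 12.1 kcal/mol too low.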